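Which bonds must change in `c1ccc([C:7]#[N+:2][S-:6])cc1.C[C:8]#[C:1]CO>>C[c:8]1[s:6][n:2][c:7](-c2ccccc2)[c:1]1CO`, and what does a first look at it promise? The forecaster thought that the molecule ending in sulfur should be a fragile dipole, rich in energy. The step drawn here, read from left to right, is a 1,3-dipolar cycloaddition of a nitrile sulfide to an alkyne. Partner A is `[S-:6][N+:2]#[C:7]c1ccccc1`, which bears N2, S6 and C7, and partner B is `C[C:8]#[C:1]CO`, which bears C1 and C8. Read off the drawing, C7 carries the phenyl group, N2 stands between C7 and S6, C1 carries the hydroxymethyl group and C8 carries the methyl group. Two bonds form, C7-C1 and S6-C8. The product is a five-membered ring.

What barrier should such a pair have? The forecaster reasoned that a dipole of this kind should add readily, even to a triple bond with nothing on it to activate it. It expected the phenyl group on C7 to damp the dipole slightly. It expected the methyl group on C8 to resist the sulfur end mildly. Those two brakes should lift the barrier a little above what the dipole alone would need.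

And the distances at the transition state? The forecaster reasoned that sulfur is large and that its bond to C8 should be long even in the product. It expected S6-C8 at the transition state to stay clearly longer than C7-C1. What of the position of that transition state along the path? The forecaster reasoned that a step running strongly downhill toward the ring should pass its transition state early. It expected both forming bonds to be still far from their final lengths.

Before any height can mean anything, its terms must be fixed. Unless something else is named, an energy here is an electronic energy at M06-2X/def2-TZVP on geometries from B3LYP-D3(BJ)/def2-SVP in the gas phase and a barrier is counted from the separated molecules. What do the partners offer each other? Partner A brings the HOMO of partner A at -5.7 eV at B3LYP-D3(BJ)/def2-SVP and the LUMO of partner A at -1.9 eV at B3LYP-D3(BJ)/def2-SVP. Partner B brings the HOMO of partner B at -7.0 eV at B3LYP-D3(BJ)/def2-SVP and the LUMO of partner B at 0.7 eV at B3LYP-D3(BJ)/def2-SVP. Which pairing of orbitals has the smaller gap? The gap from the HOMO of partner A to the LUMO of partner B at B3LYP-D3(BJ)/def2-SVP, 6.4 eV, is larger than the gap from the HOMO of partner B to the LUMO of partner A at B3LYP-D3(BJ)/def2-SVP, 5.0 eV.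

What does each partner pay for its distortion? The electronic distortion energy of partner B at B3LYP-D3(BJ)/def2-SVP in the gas phase, 10.8 kcal/mol, is smaller than that of partner A, 14.5 kcal/mol. What comes back from the contact between them? The calculation has an electronic interaction energy of -16.2 kcal/mol between the two distorted partners at the transition state at B3LYP-D3(BJ)/def2-SVP in the gas phase.

How high is the barrier? One figure is a 9.0 kcal/mol barrier in electronic energy above the separated molecules at B3LYP-D3(BJ)/def2-SVP in the gas phase. The figure to weigh is a 15.0 kcal/mol barrier in electronic energy above the separated molecules at M06-2X/def2-TZVP//B3LYP-D3(BJ)/def2-SVP in the gas phase. The blind forecast of 11.0 kcal/mol for the barrier in electronic energy above the separated molecules at M06-2X/def2-TZVP//B3LYP-D3(BJ)/def2-SVP in the gas phase turned out 4.0 kcal/mol too low.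

What lies between the two ends of the drawing? Here the computed answer is a -77.1 kcal/mol reaction energy in electronic energy between the separate, relaxed molecules of the two sides at M06-2X/def2-TZVP//B3LYP-D3(BJ)/def2-SVP in the gas phase.

Is there a stop on the way, or a single pass? The path runs in one stage. The saddle point carries a single imaginary frequency of 353i cm-1. Of the stretching of the two forming bonds in the imaginary mode, C7-C1 makes up 74%.

Where do the atoms stand? The carbon end comes up for inspection, and the optimised path has a C7-C1 distance of 1.45 Å at the product end of the path and a C7-C1 distance of 2.31 Å at the transition state. The forecast of 2.25 Å for C7-C1 turned out 0.06 Å too short, which counts as a hit. The sulfur end is the other contact to check, and here the path has an S6-C8 distance of 1.73 Å at the product end of the path and an S6-C8 distance of 2.71 Å at the transition state. The forecast of 2.55 Å for S6-C8 turned out 0.16 Å too short.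

Distances alone leave open how much bonding has taken place, so a measure of bonding is needed. The bond orders are of Wiberg's kind, in the IAO basis and the charges are IAO charges, at B3LYP-D3(BJ)/def2-SVP. Has charge moved at the sulfur end? The path has S6 with a charge of -0.10 e at the reactant end of the path and S6 with a charge of 0.02 e at the transition state. At the carbon of the dipole it has C7 with a charge of 0.12 e at the reactant end of the path and C7 with a charge of 0.11 e at the transition state.

How far have the bonds come? The optimised structure shows C7-C1 with a bond order of 0.23 and S6-C8 with a bond order of 0.23. Inside the partners it shows C7-N2 with a bond order of 2.18 and C1-C8 with a bond order of 2.52. The two forming bonds have made 19% of their change in bond order on average. The blind forecast that the transition state would be early holds: this is an early transition state.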